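Student: Here is the reaction, `c1(=O)[nH]c(=O)c2[C@H](C(C(=O)OC[CH:7]=[CH2:1])=C(Nc2n1CC)C)c1ccc(cc1)C.c1c(ccc(c1)[C:8]#[N+:6][O-:5])F>>O(C[C@H:7]1[CH2:1][C:8](c2ccc(cc2)F)=[N:6][O:5]1)C(=O)C1[C@H](c2ccc(cc2)C)c2c([nH]c(=O)n(c2NC=1C)CC)=O`; how high is its barrier, and how long are the two forming bonds at the transition state?

Tutor: The forecaster reasoned that the large fused ring system would be a spectator, because the ester group and a methylene would keep it apart from the reacting atoms. The forecaster had the drawings, the changing bonds, the method and the questions, and no number. The forecaster thought that this ring system would matter mainly while the two partners lie together, where it could bind the fluorophenyl nitrile oxide. The forecaster argued that some of that binding would be lost at the compact transition state, so the barrier should exceed the intrinsic one from separated partners. The allylic oxygen should polarise the alkene only mildly, and the fluorine should do little to the dipole. The forecaster assumed that the dipole would have to bend at carbon and give up some aryl conjugation, and that this cost would add to the intrinsic barrier. The forecaster concluded that these costs would set its figure for the barrier.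

The forecaster reasoned that C1-C8 would be the shorter forming bond at the transition state, because the carbon-carbon bond would form at the terminal carbon. The forecaster expected C7-O5 to be the longer one, because O5 would approach the more substituted carbon and that bond should develop later.

Now look at the drawing itself. C1 and C7 are the two alkene carbons of the allyl group, and C8, N6 and O5 make up the chain of the nitrile oxide. In the product C1 is bonded to C8 and C7 to O5, so a ring closes.

In kind, the step is a cycloaddition of a nitrile oxide to a terminal alkene.

Coordinates and energies were computed with OrbMol v2 (a neural network potential). The potential was trained to match ωB97M-V/def2-TZVPD. A small network taught on related steps at the potential's target DFT level corrected both geometries and energies.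

The zero is the partners' complex, with gas-phase electronic energy.

Take your first question, the height. The climb comes out as a 16.8 kcal/mol barrier. The blind forecast of 15.0 kcal/mol for the barrier lies 1.8 kcal/mol under the calculated value. For the step as a whole, the computation finds a -45.4 kcal/mol reaction energy, between the minima at either end. A single arrangement and conformer of the partners was followed, and a lower one may exist.

Your second question needs a look inside the saddle point. Wiberg bond orders and charges were computed with GFN2-xTB. The two forming bonds carry a C1-C8 bond order of 0.27 at the saddle point and a C7-O5 bond order of 0.20. Inside the partners, the geometry shows a C1-C7 bond order of 1.68, a C8-N6 bond order of 2.06 and an N6-O5 bond order of 1.38. Between the two molecules, the substrate has given up electron density at the saddle point, and the fluorophenyl nitrile oxide has taken up electron density at the transition state.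

Now for the lengths you asked about. The finished ring has C1-C8 measuring 1.51 Å at the product end and a C7-O5 distance of 1.44 Å in the path's last minimum. The optimised saddle geometry has C1-C8 at 2.17 Å at the saddle point. The guess of 2.23 Å for C1-C8 is 0.06 Å longer than the calculated value. For the bond to oxygen, the same geometry has C7-O5 of length 2.26 Å at the saddle. The guess of 2.42 Å for C7-O5 is 0.16 Å longer than the calculated value.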